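The question is which bonds change in the reaction `CC[C:5](=[O:7])/[C:4](OC(F)(F)F)=[C:9](/C)[O:1][C:2](C)=O>>CC/[C:5]([O:7][C:2](C)=O)=[C:4](\OC(F)(F)F)[C:9](C)=[O:1]` and how high the barrier of this step stands.

The reactant carries an acetyl group on O1: C2 bears a methyl group and a carbonyl oxygen, and its third bond goes to O1. O1 is bonded to C9, which also bears a methyl group and is doubly bonded to C4. C4 bears a trifluoromethoxy group and is singly bonded to C5. C5 is a ketone carbon, with an ethyl group and the doubly bonded O7. As drawn, from left to right, this step is a 1,5-shift of an acyl group between the two oxygens of an enol ester of a 1,3-dicarbonyl compound.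

The reacting atoms form a chain of five, O7, C5, C4, C9 and O1, with C2 attached at the O1 end. Reactant and product are isomers, and neither structure carries a formal charge. Two bonds are exchanged at C2. O7-C2 forms. O1-C2 breaks. C2 keeps its methyl group and its carbonyl oxygen, and it is an ester carbon on both sides of the reaction. All four bonds of the chain change as drawn. O7-C5 drops to a single bond. C5-C4 rises to a double bond. C4-C9 drops to a single bond. C9-O1 rises to a double bond. In the product, the acetyl group stands on O7, and C5 is an enol carbon bearing O7, the ethyl group and its double bond to C4. C9 is now the ketone carbon, with the methyl group and the doubly bonded O1. C4 still bears the trifluoromethoxy group. Counted from the reactant at its lowest located minimum; in this class one molecule passes through the saddle point; all at B3LYP-D3(BJ)/def2-SVP in the gas phase, the geometries and harmonic frequencies too. Added here is the change in zero-point energy, the energy that a molecule's vibrations keep even at absolute zero. In electronic energy 12.7 kcal/mol, with zero-point energy 12.2 kcal/mol: this reaction's correction comes to -0.5 kcal/mol. Four in five of 213 counted reactions of the class show a correction from -0.9 kcal/mol to -0.3 kcal/mol, median -0.5 kcal/mol. Among these reactions a correction of -0.5 kcal/mol brought the electronic barrier to the one with zero-point energy, within a margin of 0.4 kcal/mol, in at least four cases in five. 12.7 kcal/mol less 0.5 kcal/mol leaves 12.2 kcal/mol; computed: 12.2 kcal/mol; the gap, 0.0 kcal/mol, lies inside the margin.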